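Begin with what the drawing settles, and ask nothing of it beyond that. The partner `[CH2-:8][N+:9]#[C:2]c1ccccc1` has a phenyl ring on C2 and a methylene end at C8, and it meets one of two terminal alkynes, `C#CCC(=O)OC` or `C#CC1OCCO1`. The first case as drawn is `c1ccc([C:2]#[N+:9][CH2-:8])cc1.COC(=O)C[C:1]#[CH:3]>>COC(=O)C[C:1]1=[CH:3][C:2](c2ccccc2)=[N:9][CH2:8]1`, where C2-C3 forms and C8-C1 forms. The product is a ring of five atoms.

What has been changed? Only the group on C1, the carbon of the alkyne that carries a substituent: (methoxycarbonyl)methyl in one member, 1,3-dioxolan-2-yl in the other. C1 takes a new bond, so the group stands directly on a reacting atom. In the first, a methylene separates the ester group from C1. In the second, the carbon joined to C1 carries two ring oxygens.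

What might that change do? The forecaster reasoned that the ester would exert only a weak, relayed pull on the triple bond. The forecaster expected a stronger pull from the two ring oxygens, and it reasoned that this pull would lower the accepting orbital of the alkyne. The forecaster thought that the carbonyl oxygen of the ester could lean toward C2 in the complex, and it reasoned that this would enlarge a barrier counted from that complex. The forecaster concluded that the 1,3-dioxolan-2-yl member would have the lower barrier, and it guessed a size for the gap.

Here the level is ωB97M-V/def2-TZVP//B3LYP-D3(BJ)/def2-SVP in the gas phase, energies are told in electronic energy and a barrier is measured from the complex of the two partners, save where something else is named. On the direction, the blind forecast that the 1,3-dioxolan-2-yl member would have the lower barrier holds: the barrier in electronic energy above the complex of the two partners at ωB97M-V/def2-TZVP//B3LYP-D3(BJ)/def2-SVP in the gas phase for the 1,3-dioxolan-2-yl member, 12.1 kcal/mol, is lower than that for the (methoxycarbonyl)methyl member, 13.2 kcal/mol. How wide is the gap? The barrier in electronic energy above the complex of the two partners at ωB97M-V/def2-TZVP//B3LYP-D3(BJ)/def2-SVP in the gas phase of the 1,3-dioxolan-2-yl member lies 1.1 kcal/mol below that of the (methoxycarbonyl)methyl member. The blind forecast of 1.5 kcal/mol for the gap by which the 1,3-dioxolan-2-yl member would lie below the other, both barriers taken in electronic energy above the complex of the two partners at ωB97M-V/def2-TZVP//B3LYP-D3(BJ)/def2-SVP in the gas phase, came out 0.4 kcal/mol too large, which counts as a hit.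

A barrier alone says nothing about the structures at the top, and those have to be examined next. The bond orders are of Wiberg's kind, in the IAO basis and the charges are IAO charges, at B3LYP-D3(BJ)/def2-SVP. The group stands on C1. The bond to ask about is C8-C1, and then C2-C3. C8-C1 at the transition state of the (methoxycarbonyl)methyl member, 2.54 Å, is longer than C2-C3, 2.43 Å. C2-C3 at the transition state of the 1,3-dioxolan-2-yl member, 2.46 Å, is shorter than C8-C1, 2.52 Å.

Do those distances tell how far each bond has come? C2-C3 and C8-C1 are about equally far along at the transition state of the (methoxycarbonyl)methyl member, and at the transition state of the 1,3-dioxolan-2-yl member, C2-C3 and C8-C1 are about equally far along. Where on the path do these points stand? The transition state is early in both members.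

What, then, can be compared across the pair? The two members are about the same in the C2-C3 distance, the C8-C1 distance, the charge on C2, the charge on C8 and the charge on C3, all at the transition state. The atom bearing the group remains to be checked: the charge on C1 at the transition state of the (methoxycarbonyl)methyl member, -0.08 e, is more positive than that at the transition state of the 1,3-dioxolan-2-yl member, -0.11 e.

Where does the step end? The reaction energy in electronic energy between the minima at the two ends of the path at ωB97M-V/def2-TZVP//B3LYP-D3(BJ)/def2-SVP in the gas phase for the (methoxycarbonyl)methyl member, -93.0 kcal/mol, and that for the 1,3-dioxolan-2-yl member, -93.5 kcal/mol, are about the same.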